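`[Rh+2:2]<-1<-2<-3<-4([O:5]C(=[O:6])C(C)(C)C)(<-[n:3]5c(ccc6c(=O)c(C(O)=O)cn(c56)-c5sccn5)-c5[cH:1]c[nH]n5)<-[c-]5([c]1([c]2([c]4([c]53C)C)C)C)C`

The organic partner, a pyrazolyl naphthyridone, sits on Rh2 through the ring nitrogen N3: `[Rh+2:2]<-1<-2<-3<-4([O:5]C(=[O:6])C(C)(C)C)(<-[n:3]5c(ccc6c(=O)c(C(O)=O)cn(c56)-c5sccn5)-c5[cH:1]c[nH]n5)<-[c-]5([c]1([c]2([c]4([c]53C)C)C)C)C>>[Rh+2:2]<-1<-2<-3<-4<-5([c:1]6c[nH]nc6-c6ccc7c(=O)c(C(O)=O)cn(-c8nccs8)c7[n:3]56)(<-[O:5]=C(C(C)(C)C)[OH:6])<-[c]5(C)[c]4([c]1(C)[c]2([c-]35C)C)C`. The pyrazole hangs on the carbon beside N3, its ring carbon C1 carries H1, and a thiazolyl group and a carboxylic acid lie on the other ring of the naphthyridone. The change drawn is a metalation of an aromatic carbon by rhodium, with the proton passed to a bound carboxylate. In the drawing Rh2-C1 and H1-O6 form while C1-H1 breaks. In the starting complex Rh2 bears pentamethylcyclopentadienyl and pivalate, with O5 on the metal and O6 free. At the start C1 is within reach of Rh2, a contact that is not drawn. The whole is a singly charged cation, treated without a counterion. Opening the carboxylate chelate comes before this step and is not in the barrier. Both energies and geometries were produced by OrbMol v2, which is a neural network potential.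

The forecaster saw a note on the starting form, the drawing and the kind of step, and no number. It read the metal as a cationic, electron-poor rhodium under a bulky, strongly donating ring, with the substrate anchored by the naphthyridone nitrogen and the free pivalate oxygen within reach of H1. As C1 already touched Rh2, it counted the costly work of opening the carboxylate and bringing the carbon to the metal as paid, and it judged the start a pre-organised, fairly high-lying complex with a modest climb left. It took C1 for a nucleophilic carbon of an electron-rich pyrazole, donating well to the cationic metal, and it pictured an electrophilic saddle point with substantial bonding between Rh2 and C1, only moderate stretching of C1-H1, and help from the strongly basic pivalate. Against this it set the thiazolyl group beside the bound nitrogen, which crowded the metal and twisted the chelate, and the need of the new metal ring for near-coplanar rings. For the product it weighed a strong rhodium-carbon bond replacing the carbon-hydrogen bond against an anionic carboxylate donor turned into a weaker neutral one, and it judged that these effects nearly cancelled, leaving a slight downhill bias in the gas-phase cation. At the saddle point it placed the rhodium-carbon distance near its final length and the proton roughly midway in transit.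

In the final form, Rh2, C1, N3 and the pair of carbons joining them make up a five-membered ring, and the acid sits on the metal through O5 with the former H1 on O6. In the starting form Rh2-C1 is 2.56 Å, at the top of the barrier 2.20 Å, in the final form 2.02 Å. The guess of 2.20 Å for Rh2-C1 in the transition structure met the computed value. C1-H1 is 1.09 Å in the starting form and 1.32 Å at the top of the barrier, and H1-O6 is 1.29 Å at the top of the barrier and 0.98 Å in the final form. On C1-H1 at the transition state the forecaster gave 1.33 Å, which is 0.01 Å too long. The angle C1-H1-O6 measures 168° at the top of the barrier, and at the top of the barrier the angle O5-Rh2-C1 comes to 93°. The angle N3-Rh2-C1 passes from 76° at the top of the barrier to 78° in the final form. Rh2-O5 reads 2.12 Å at the top of the barrier, against 2.07 Å in the starting form and 2.17 Å in the final form. OrbMol v2 imitates ωB97M-V/def2-TZVPD, and a small network trained at that level on like steps corrected its electronic energies. The energies of the step rest on that correction. Barriers start from the first minimum, in gas-phase electronic energy. The calculation returns a barrier of 5.9 kcal/mol. The path was traced from a single starting conformer. On the barrier the forecaster named 9.5 kcal/mol, which is 3.6 kcal/mol too high. The same scale gives a return barrier of 15.6 kcal/mol, and the step ends 9.7 kcal/mol below its start. On end minus start the forecaster said -2.5 kcal/mol, which is 7.2 kcal/mol too high. Zero-point energy is not part of the electronic energies, and a hydrogen moves in this step. Just this one step of the cycle was computed.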